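`c1ccc([CH:9]=[N+:5]=[N-:8])cc1.C1COC([C:7]#[CH:3])O1`

The ring in which the bonds change holds five atoms: C9, N5 and N8 of the diazo compound, C7 and C3 of the alkyne. The reaction as drawn is `c1ccc([CH:9]=[N+:5]=[N-:8])cc1.C1COC([C:7]#[CH:3])O1>>c1ccc([C@@H:9]2[N:5]=[N:8][C:7](C3OCCO3)=[CH:3]2)cc1`. As drawn, from left to right, this step is a 1,3-dipolar cycloaddition of a diazo compound to an alkyne.

In the diazo compound, `c1ccc([CH:9]=[N+:5]=[N-:8])cc1`, the atoms C9, N5 and N8 stand in a row; C9 carries the phenyl ring and one hydrogen, and N8 is the terminal nitrogen, bonded to N5 alone. In the alkyne, `C1COC([C:7]#[CH:3])O1`, C3 carries one hydrogen, and C7 carries the dioxolane ring through the ring carbon that lies between its two oxygens. In the product, `c1ccc([C@@H:9]2[N:5]=[N:8][C:7](C3OCCO3)=[CH:3]2)cc1`, the five atoms are closed into a ring of three carbons and two nitrogens: C9 is bonded to C3 and N5, N5 to N8, N8 to C7, and C7 to C3. C7 still bears the dioxolane ring, and C9 still bears the phenyl ring and its hydrogen; both rings are drawn alike on the two sides of the arrow.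

Bond orders are Wiberg bond orders in the IAO basis and charges are IAO charges. Two bonds form, C9-C3 and N8-C7. C9-N5 drops to a single bond. C3-C7, a triple bond in the alkyne, is drawn as a double bond in the product. N8-N5 is drawn double on both sides.

What follows is electronic energy at B3LYP-D3(BJ)/def2-SVP in the gas phase, with each barrier counted from the complex of the two partners, wherever nothing else is named. The distances to look at are those between C9 and C3 and between N8 and C7. 26% into the stretch of the path in which the bonds change, the electronic energy at B3LYP-D3(BJ)/def2-SVP in the gas phase stands at 17.8 kcal/mol above the complex of the two partners; C9-C3 is 2.30 Å long (bond order 0.23), N8-C7 is 2.34 Å long (0.19).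

Where in this stretch does the transition state lie? 32% of the stretch of the path in which the bonds change lies before the transition state. How high does it stand? The calculation gives a barrier of 18.4 kcal/mol at B3LYP-D3(BJ)/def2-SVP in the gas phase, in electronic energy, above the complex of the two partners. Beside it stands a barrier of 19.5 kcal/mol at ωB97M-V/def2-TZVP//B3LYP-D3(BJ)/def2-SVP in the gas phase, in electronic energy, above the complex of the two partners. How far have the two forming bonds come at this saddle point? At the transition state the two forming bonds stand, on average, at 27% of their change in bond order; under 40% counts as early and over 60% as late, so it is early; the per cent of the stretch measures something else, the place on the way. The path runs in one stage.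

The atoms to look at again are C9, C3, N8 and C7. 75% into the stretch of the path in which the bonds change, the electronic energy at B3LYP-D3(BJ)/def2-SVP in the gas phase stands at 11.6 kcal/mol below the complex of the two partners; C9-C3 is 1.69 Å long (bond order 0.89), N8-C7 is 1.85 Å long (0.76). From the point at 75% of that stretch the energy has 32.8 kcal/mol yet to fall to the minimum at the product end of the path. For the step as a whole, the calculation finds a reaction energy of -44.4 kcal/mol at B3LYP-D3(BJ)/def2-SVP in the gas phase, in electronic energy, between the minima at the two ends of the path.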